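At the reactant end of the path lies one open chain, drawn with its labels as `CO/[C:5](=[CH:2]/[C:4](C)=[CH2:8])[CH3:7]`. C5 carries the methoxy group, the methyl carbon C7 and a double bond to C2. C2 is joined by a single bond to C4, which carries a methyl group and a double bond to the methylene end C8. H7 is one of the three hydrogens on C7. The whole step as drawn is `CO/[C:5](=[CH:2]/[C:4](C)=[CH2:8])[CH3:7]>>CO[C:5]([CH:2]=[C:4](C)[CH3:8])=[CH2:7]`.

As drawn, from left to right, this step is a [1,5]-sigmatropic hydrogen shift.

Reading the two sides of the drawing against each other, H7-C7 breaks and H7-C8 forms. The double bonds change places along the same chain: C7-C5 rises to a double bond, C5-C2 drops to a single bond, C2-C4 rises to a double bond and C4-C8 drops to a single bond. The five carbons C7, C5, C2, C4 and C8 form the chain along which this happens, with H7 leaving the carbon at one end and arriving on the carbon at the other end. The methoxy group on C5 and the methyl group on C4 are drawn alike on both sides. The drawing leaves three matters open: the place of the transition state, the order of the two changes at H7, and the height of the barrier. Each is taken up as the path reaches it.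

For the energies that come, unless the sentence names something else, read every energy as electronic energy at B3LYP-D3(BJ)/def2-SVP in the gas phase and every barrier as measured from the minimum at the reactant end of the path. For the bonds, the charges are IAO charges and the bond orders are of Wiberg's kind, in the IAO basis.

The atom to watch is H7, with C7 and C8 as its two partners. 5% of the way along the stretch of the path in which the bonds change, the electronic energy at B3LYP-D3(BJ)/def2-SVP in the gas phase lies 15.7 kcal/mol above the minimum at the reactant end of the path; H7-C8 measures 2.02 Å (bond order 0.05), H7-C7 measures 1.11 Å (0.89).

Where does the transition state lie? The transition state comes at 49% of the stretch of the path in which the bonds change. Judged by how far the bond changes have come at the transition state, 51% on average (under 40% early, over 60% late), the transition state is central; the per cent of the stretch says where it lies on the way, which is another measure.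

What distances and bond orders does H7 have at that point? 49% of the way along the stretch of the path in which the bonds change, the electronic energy at B3LYP-D3(BJ)/def2-SVP in the gas phase lies 34.9 kcal/mol above the minimum at the reactant end of the path; H7-C8 measures 1.42 Å (bond order 0.47), H7-C7 measures 1.44 Å (0.45).

Which of H7-C7 and H7-C8 has come further at the transition state? H7-C7 and H7-C8 are about equally far along at the transition state.

Do the two bonds change together or one after the other? Along the path H7-C7 and H7-C8 change together. H7-C8 has made half of its change by 50% of the stretch of the path in which the bonds change, and H7-C7 has made half of its change by 48% of that stretch. The path runs in one stage.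

How high is the barrier of this step? The calculation arrives at a barrier of 34.9 kcal/mol above the minimum at the reactant end of the path, in electronic energy at B3LYP-D3(BJ)/def2-SVP in the gas phase. Beside it stands a barrier of 39.4 kcal/mol above the minimum at the reactant end of the path, in electronic energy at ωB97M-V/def2-TZVP//B3LYP-D3(BJ)/def2-SVP in the gas phase.

The same two bonds, H7-C8 and H7-C7, are the ones to read once more, now with C8 as the carbon in view. 96% of the way along the stretch of the path in which the bonds change, the electronic energy at B3LYP-D3(BJ)/def2-SVP in the gas phase lies 17.1 kcal/mol above the minimum at the reactant end of the path; H7-C8 measures 1.11 Å (bond order 0.89), H7-C7 measures 2.06 Å (0.05).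

At 96% of that stretch the path is not yet at its end: the energy there lies 13.5 kcal/mol above the minimum at the product end of the path. The step as a whole has a reaction energy that comes to 3.6 kcal/mol between the minima at the two ends of the path, in electronic energy at B3LYP-D3(BJ)/def2-SVP in the gas phase.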